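`C[CH:1]=[N+:3]=[N-:4].CS(=O)(=O)[C:5]#[N:7]>>CS(=O)(=O)[C:5]1=[N:7][N:4]=[N:3][C@@H:1]1C`

`C[CH:1]=[N+:3]=[N-:4].O=S(=O)(c1ccc(Cl)cc1)[C:5]#[N:7]>>C[C@@H:1]1[N:3]=[N:4][N:7]=[C:5]1S(=O)(=O)c1ccc(Cl)cc1`

As drawn, from left to right, either reaction is a 1,3-dipolar cycloaddition of a diazo compound to a cyano group.

The single change between the two structures is the group on the sulfur of the sulfonyl cyanide: the methyl member carries a methyl group there, and the 4-chlorophenyl member carries a benzene ring with chlorine at the position opposite the sulfur. The diazo partner is diazoethane in both. Its C1 bears a hydrogen and a methyl group and is doubly bonded to N3, which has the formal positive charge; N3 is doubly bonded to the terminal N4, which has the formal negative charge. The methyl group on C1 is common to both reactions and is not the one that names the methyl member. In the other partner, a sulfur with two oxygens is bonded to C5, and C5 is triply bonded to N7.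

In both members, two bonds form: C1-C5 and N4-N7. C1-N3 drops to a single bond, and C5-N7, triple in the reactant, is drawn double in the product. The varied group stands further off from the reacting atoms: it is bonded to the sulfur, and the sulfur lies between it and C5. Each product is a ring of five atoms, C1, N3, N4, N7 and C5, with N3 doubly bonded to N4. C1 carries its hydrogen and methyl group, and C5 carries the sulfonyl group with the varied group on it.

A barrier means, for both members, the height above the separated molecules; the barriers are told in electronic energy, in the gas phase; the energies at both levels rest on the geometries optimised at B3LYP-D3(BJ)/def2-SVP; gaps of 1.0 kcal/mol or less are left uncalled.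

The methyl member's barrier stands at 2.0 kcal/mol and the 4-chlorophenyl member's at 3.7 kcal/mol at M06-2X/def2-TZVP: the two lie 1.7 kcal/mol apart, and the methyl member has the lower barrier.

At ωB97M-V/def2-TZVP, the methyl member has a barrier of 2.1 kcal/mol and the 4-chlorophenyl member one of 3.4 kcal/mol: the methyl member has the lower one, by 1.3 kcal/mol.

Set against M06-2X/def2-TZVP, ωB97M-V/def2-TZVP moves the methyl member's barrier by +0.1 kcal/mol and the 4-chlorophenyl member's by -0.3 kcal/mol; the gap, the 4-chlorophenyl member's barrier less the methyl member's, goes from +1.7 kcal/mol to +1.3 kcal/mol: a move of 0.4 kcal/mol.

Taking the counted pairs of the class together, 47 pairs of 39 reactions, barriers move by 1.3 kcal/mol in the median, gaps by 0.4 kcal/mol, each taken without its sign; in eight of ten pairs the gap moves by 1.2 kcal/mol at most; of the 37 pairs whose gap is called at M06-2X/def2-TZVP, the order is kept at ωB97M-V/def2-TZVP by 35, turned round by none and too close to call for 2; this pair is among those counted.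

For a further pair of this class, what the gap is at M06-2X/def2-TZVP serves as the estimate at ωB97M-V/def2-TZVP, and 1.2 kcal/mol is what eight of ten keep within; the barriers themselves move at least twice as far: 1.3 kcal/mol in the median against 0.4 kcal/mol; these numbers leave aside how near either level comes to the truth.

Here the gap moves by 0.4 kcal/mol and so lies within the 1.2 kcal/mol that eight of ten keep; the methyl member has the lower barrier at M06-2X/def2-TZVP and at ωB97M-V/def2-TZVP alike: the order holds.

How often such an estimate holds was counted on some computed cases of the class; for further cases it may hold less often.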